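What can be trusted before any calculation is the drawing. The 3-cyanophenyl member is `C[N:6]([Cl:2])[B-:7]1([c:1]2cccc(C#N)c2)OCCO1`: boron B7 carries a formal negative charge, two ring oxygens, the aryl group through C1, and the nitrogen N6. N6 in turn holds a methyl group and the chlorine Cl2. The step to examine is `C[N:6]([Cl:2])[B-:7]1([c:1]2cccc(C#N)c2)OCCO1>>C[N:6]([B:7]1OCCO1)[c:1]1cccc(C#N)c1.[Cl-:2]`. Three bonds change in it: C1-N6 forms, C1-B7 breaks and N6-Cl2 breaks, and chloride leaves. The other member, `C[N:6]([Cl:2])[B-:7]1([c:1]2ccc(Cl)cc2)OCCO1`, differs only in the group on B7.

What exactly has been changed? The 3-cyanophenyl ring has its cyano group meta to C1, and the 4-chlorophenyl ring has a chlorine para to C1. Neither ring carbon holding these groups is a reacting atom or bonded to one.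

What can the drawing alone suggest for the barrier? The forecaster reasoned that the migrating aryl would push electron density into the nitrogen as chloride left. It reasoned that ring substituents pulling density away would raise the barrier. The forecaster judged the cyano group a strong pull with no donation from the meta position. It judged the para chlorine a weaker pull that would give some density back to the ipso carbon. The forecaster expected the 4-chlorophenyl member to have the lower barrier and put a figure on the gap.

Unless the sentence names something else, read every energy as electronic energy at ωB97M-V/def2-TZVP on geometries from B3LYP-D3(BJ)/ma-def2-SVP (with p functions on hydrogen) in a conductor-like polarizable continuum model of tetrahydrofuran and every barrier as measured from the reactant at its lowest located minimum; the geometries were optimised in that medium too. The blind forecast that the 4-chlorophenyl member would have the lower barrier holds: the barrier in electronic energy above the reactant at its lowest located minimum at ωB97M-V/def2-TZVP//B3LYP-D3(BJ)/ma-def2-SVP (with p functions on hydrogen) in a conductor-like polarizable continuum model of tetrahydrofuran for the 3-cyanophenyl member, 22.9 kcal/mol, is higher than that for the 4-chlorophenyl member, 21.7 kcal/mol. On the size, the blind forecast of 2.0 kcal/mol for the gap by which the 4-chlorophenyl member would lie below the other, both barriers taken in electronic energy above the reactant at its lowest located minimum at ωB97M-V/def2-TZVP//B3LYP-D3(BJ)/ma-def2-SVP (with p functions on hydrogen) in a conductor-like polarizable continuum model of tetrahydrofuran, came out 0.8 kcal/mol too large, which counts as a hit.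

How far apart do the two barriers sit? The barrier in electronic energy above the reactant at its lowest located minimum at ωB97M-V/def2-TZVP//B3LYP-D3(BJ)/ma-def2-SVP (with p functions on hydrogen) in a conductor-like polarizable continuum model of tetrahydrofuran of the 4-chlorophenyl member lies 1.2 kcal/mol below that of the 3-cyanophenyl member.

What is left to ask is how each transition state is built. The varied ring hangs on C1. The bonds to ask about are C1-N6 and C1-B7, then N6-Cl2. Progress needs a measure: the bond orders are of Wiberg's kind, in the IAO basis, at B3LYP-D3(BJ)/ma-def2-SVP (with p functions on hydrogen). Taking C1-N6, N6-Cl2 is further along than C1-N6 at the transition state of the 3-cyanophenyl member, and N6-Cl2 is further along than C1-N6 at the transition state of the 4-chlorophenyl member. For C1-B7, at the transition state of the 3-cyanophenyl member, C1-B7 is less advanced than N6-Cl2, and at the transition state of the 4-chlorophenyl member, N6-Cl2 is further along than C1-B7.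

Can the two members be told apart by these bonds? Set side by side, the two members are about the same in the mean share of their change in bond order that the three forming and breaking bonds have made, the share of its change in bond order that C1-N6 has made, the share of its change in bond order that C1-B7 has made, the share of its change in bond order that N6-Cl2 has made and the synchronicity, all at the transition state. Where does the saddle point sit along the step? The transition state is early in both members.

And where does the step end? The 3-cyanophenyl member ends as `CN(B1OCCO1)c1cccc(C#N)c1` and chloride, the 4-chlorophenyl member as `CN(B1OCCO1)c1ccc(Cl)cc1` and chloride. The reaction energy in electronic energy between the separate, relaxed molecules of the two sides at ωB97M-V/def2-TZVP//B3LYP-D3(BJ)/ma-def2-SVP (with p functions on hydrogen) in a conductor-like polarizable continuum model of tetrahydrofuran for the 4-chlorophenyl member, -61.0 kcal/mol, is lower than that for the 3-cyanophenyl member, -59.2 kcal/mol.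

What remains to check is the pair of barriers at the method that supplied the geometries. The barrier in electronic energy above the reactant at its lowest located minimum at B3LYP-D3(BJ)/ma-def2-SVP (with p functions on hydrogen) in a conductor-like polarizable continuum model of tetrahydrofuran for the 4-chlorophenyl member, 11.6 kcal/mol, is lower than that for the 3-cyanophenyl member, 12.9 kcal/mol.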